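`FC(F)(F)c1ccc(-[c:11]2[n:6][n:5][cH:8][n:10][n:1]2)cc1.C[C:9]#[CH:4]>>C[C:9]1=[CH:4][C@@H:8]2[N:5]=[N:6][C@@:11]1(c1ccc(C(F)(F)F)cc1)[N:1]=[N:10]2`

`FC(F)(F)c1ccc(-[c:11]2[n:6][n:5][cH:8][n:10][n:1]2)cc1.CO[C:9]#[CH:4]>>CO[C:9]1=[CH:4][C@@H:8]2[N:5]=[N:6][C@@:11]1(c1ccc(C(F)(F)F)cc1)[N:1]=[N:10]2`

As drawn, from left to right, either reaction is a Diels-Alder reaction of an azine with an alkyne.

Both reactions start from the same azine, a six-membered ring of four nitrogen atoms and two carbon atoms, in other words a tetrazine. One ring carbon of this tetrazine carries a hydrogen atom. The other carries a phenyl ring, and that phenyl ring bears a trifluoromethyl group para to the tetrazine. In the labels, the azine ring runs C11, N6, N5, C8, N10, N1 and back to C11, with the phenyl ring on C11 and the hydrogen on C8. The partner in each case is a terminal alkyne, with C4 carrying a hydrogen atom and C9 carrying the varied group. In both the methyl member and the methoxy member, C11-C9 and C8-C4 form, and no bond is drawn as breaking. The alkyne adds across the two opposite ring carbons of the azine. C9-C4, a triple bond in the alkyne, is a double bond in the product. The one change between the members is the group on C9: a methyl group in the methyl member, a methoxy group, attached through its oxygen, in the methoxy member. This group sits directly on a reacting atom, one that gains a bond to C11. Each product is a bicycle with bridgeheads C8 and C11, joined by three bridges: N5 and N6, double-bonded to each other; N1 and N10, likewise; and C4 and C9.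

One set of geometries, from B3LYP-D3(BJ)/def2-SVP, serves both levels; the numbers compared are electronic energies in the gas phase; at 1.0 kcal/mol or less a gap counts as too close to call; a barrier means, for both members, the height above the separated molecules.

At B3LYP-D3(BJ)/def2-SVP, the methyl member has a barrier of 12.7 kcal/mol and the methoxy member one of 9.8 kcal/mol: the methoxy member has the lower barrier, by 2.9 kcal/mol.

At B3LYP-D3(BJ)/def2-TZVP the barrier is 15.3 kcal/mol for the methyl member and 12.8 kcal/mol for the methoxy member, a gap of 2.5 kcal/mol with the methoxy member as the lower.

The change from B3LYP-D3(BJ)/def2-SVP to B3LYP-D3(BJ)/def2-TZVP moves the methyl member's barrier by +2.6 kcal/mol and the methoxy member's by +3.0 kcal/mol; the gap between the two, counted as the methoxy member's barrier less the methyl member's, changes from -2.9 kcal/mol to -2.5 kcal/mol, by 0.4 kcal/mol.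

Over 100 counted pairs, made of 84 reactions of this class, barriers move by 2.8 kcal/mol in the median, gaps by 0.3 kcal/mol, each taken without its sign; in eight of ten pairs the gap moves by 0.8 kcal/mol at most; taken over the 46 pairs whose gap is called at B3LYP-D3(BJ)/def2-SVP: the same order at B3LYP-D3(BJ)/def2-TZVP in 37, the other order in none, too close to call in 9; the class's count takes in this pair too.

For a further pair of this class, take the gap at B3LYP-D3(BJ)/def2-SVP as the estimate of the gap at B3LYP-D3(BJ)/def2-TZVP, usually to within 0.8 kcal/mol; the barriers themselves move at least twice as far: 2.8 kcal/mol in the median against 0.3 kcal/mol; these numbers are on the change of level alone, not on how true either level is.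

Worked on this pair: a move of 0.4 kcal/mol, within the allowance of 0.8 kcal/mol; the methoxy member has the lower barrier at B3LYP-D3(BJ)/def2-SVP and at B3LYP-D3(BJ)/def2-TZVP alike: the order holds.

How often such an estimate holds was counted on some computed cases of the class; for further cases it may hold less often.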